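Look first at what the drawing tells you. The diene `[CH2:3]=[CH:8][CH:4]=[CH2:6]` is bare: four carbons, C3, C8, C4 and C6, with only hydrogens on them. Its partner `O=C/[CH:7]=[CH:2]/Cl` carries an aldehyde group on C7 and a chlorine on C2, on opposite sides of the C7-C2 double bond. Which bonds must change? C3-C7 forms and C6-C2 forms. C8-C4 rises to a double bond, while C3-C8, C4-C6 and C7-C2 each drop to a single bond. The product is `O=C[C@@H]1CC=CC[C@H]1Cl`, a six-membered ring as drawn. At the saddle point the reacting atoms form a ring of six atoms, and the path treated here is the exo one, with the aldehyde's carbonyl group s-cis to the C7-C2 double bond.

What would you expect before seeing any energy? The forecaster reasoned that the aldehyde group pulls electron density out of the alkene and should make it a good partner for the plain diene. It thought the chlorine would add little to that. It expected the diene to pay for reaching its s-cis form, and it reasoned that this cost would be folded into the barrier. For the reaction energy the forecaster argued from bond accounting: two sigma bonds would replace two pi bonds in a relaxed ring.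

Now we need a convention: the level is ωB97M-V/def2-TZVP//B3LYP-D3(BJ)/def2-SVP in the gas phase and the energies are given in electronic energy, unless something else is named; a barrier is counted from the separated molecules. How high is the saddle point? The computed answer is an 18.6 kcal/mol barrier in electronic energy above the separated molecules at ωB97M-V/def2-TZVP//B3LYP-D3(BJ)/def2-SVP in the gas phase. The blind forecast of 18.0 kcal/mol for the barrier in electronic energy above the separated molecules at ωB97M-V/def2-TZVP//B3LYP-D3(BJ)/def2-SVP in the gas phase came out 0.6 kcal/mol too low, which counts as a hit. On the energy of the whole step: the blind forecast of -40.0 kcal/mol for the reaction energy in electronic energy between the separate, relaxed molecules of the two sides at ωB97M-V/def2-TZVP//B3LYP-D3(BJ)/def2-SVP in the gas phase came out 7.4 kcal/mol too high.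

That was one barrier among several for the same saddle point. Take the kinds of energy in turn. With vibrations in their ground state you get a 20.7 kcal/mol barrier in electronic energy with zero-point energy above the separated molecules at ωB97M-V/def2-TZVP//B3LYP-D3(BJ)/def2-SVP in the gas phase. Next comes a 19.7 kcal/mol barrier in enthalpy above the separated molecules at ωB97M-V/def2-TZVP//B3LYP-D3(BJ)/def2-SVP in the gas phase. The step to free energy gives a 33.4 kcal/mol barrier in free energy (harmonic, 1 atm) above the separated molecules at ωB97M-V/def2-TZVP//B3LYP-D3(BJ)/def2-SVP in the gas phase. Treat the low modes differently and you have a 33.6 kcal/mol barrier in free energy (low modes after Grimme, 1 atm) above the separated molecules at ωB97M-V/def2-TZVP//B3LYP-D3(BJ)/def2-SVP in the gas phase.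

What about other levels on the same geometries? Here the barrier in electronic energy above the separated molecules in the gas phase, always with the saddle point and the minima on both sides as optimised at B3LYP-D3(BJ)/def2-SVP, comes to 11.8 kcal/mol at B3LYP-D3(BJ)/def2-SVP, 15.9 kcal/mol at B3LYP-D3(BJ)/def2-TZVP, 17.6 kcal/mol at M06-2X/def2-TZVP, 10.0 kcal/mol at PBE0-D3(BJ)/def2-SVP and 18.6 kcal/mol at ωB97M-V/def2-TZVP. Against the geometry's own level, in electronic energy in the gas phase, the change from B3LYP-D3(BJ)/def2-SVP to PBE0-D3(BJ)/def2-SVP//B3LYP-D3(BJ)/def2-SVP lowers the barrier, counted from the separated molecules, by 1.8 kcal/mol.

One item remains, the standard state. For a free energy of dissolved species it is the convention that every species is present at a concentration of one mole per litre instead of at the pressure of one atmosphere. In that convention the calculation has a 31.5 kcal/mol barrier in free energy (harmonic, 1 M) above the separated molecules at ωB97M-V/def2-TZVP//B3LYP-D3(BJ)/def2-SVP in the gas phase.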